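The question: how high is the barrier of the step below, and by how much does that number differ from one level of theory to the next?

Take the step `C1C[N+:6]([O-:7])=[CH:1]C1.C[C:3](C=O)=[CH2:8]>>C[C@:3]1(C=O)[O:7][N:6]2CCC[C@@H:1]2[CH2:8]1`. In the ring of `[O-:7][N+:6]1=[CH:1]CCC1`, N6 bears O7 and a double bond to C1, with a positive formal charge on N6 and a negative one on O7, and C1 carries one hydrogen. In `[CH2:8]=[C:3](C)C=O`, C3 bears a methyl group and a formyl group, and its partner in the double bond, C8, is a methylene end. Two bonds form, C1-C8 and O7-C3. C1-N6 drops to a single bond, and so does C8-C3. As drawn, from left to right, this step is a 1,3-dipolar cycloaddition of a nitrone to an alkene.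

The saddle point and the minima on both sides were optimised at B3LYP-D3(BJ)/def2-SVP, and at that saddle point, which is exo and has the formyl group s-cis to the reacting C8-C3 double bond, the reacting atoms form a ring of five atoms. Every other level below is a single point on those geometries. What does each level give for this one saddle point?

What follows is electronic energy at B3LYP-D3(BJ)/def2-SVP in the gas phase, with each barrier counted from the separated molecules, wherever nothing else is named. The calculation gives a barrier of 4.7 kcal/mol at B3LYP-D3(BJ)/def2-SVP in the gas phase, in electronic energy, above the separated molecules. The step comes with a -27.0 kcal/mol reaction energy at B3LYP-D3(BJ)/def2-SVP in the gas phase, in electronic energy, between the separate, relaxed molecules of the two sides.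

What of M06-2X/6-31G(d)? Here the step meets a barrier of 7.0 kcal/mol at M06-2X/6-31G(d)//B3LYP-D3(BJ)/def2-SVP in the gas phase, in electronic energy, above the separated molecules. It comes with a -38.0 kcal/mol reaction energy at M06-2X/6-31G(d)//B3LYP-D3(BJ)/def2-SVP in the gas phase, in electronic energy, between the separate, relaxed molecules of the two sides. From B3LYP-D3(BJ)/def2-SVP to M06-2X/6-31G(d)//B3LYP-D3(BJ)/def2-SVP the barrier, counted from the separated molecules, rises by 2.3 kcal/mol; both barriers are in electronic energy in the gas phase.

The next question concerns M06-2X/def2-TZVP, the same functional on another basis set. The same saddle point carries a barrier of 12.4 kcal/mol at M06-2X/def2-TZVP//B3LYP-D3(BJ)/def2-SVP in the gas phase, in electronic energy, above the separated molecules. The two sides stand apart by a -30.2 kcal/mol reaction energy at M06-2X/def2-TZVP//B3LYP-D3(BJ)/def2-SVP in the gas phase, in electronic energy, between the separate, relaxed molecules of the two sides. From B3LYP-D3(BJ)/def2-SVP to M06-2X/def2-TZVP//B3LYP-D3(BJ)/def2-SVP the barrier, counted from the separated molecules, rises by 7.7 kcal/mol; both barriers are in electronic energy in the gas phase.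

Now another functional, on the basis set of the geometry's own level: what does PBE0-D3(BJ)/def2-SVP give? The step meets a barrier of 2.9 kcal/mol at PBE0-D3(BJ)/def2-SVP//B3LYP-D3(BJ)/def2-SVP in the gas phase, in electronic energy, above the separated molecules. It comes with a -33.8 kcal/mol reaction energy at PBE0-D3(BJ)/def2-SVP//B3LYP-D3(BJ)/def2-SVP in the gas phase, in electronic energy, between the separate, relaxed molecules of the two sides. From B3LYP-D3(BJ)/def2-SVP to PBE0-D3(BJ)/def2-SVP//B3LYP-D3(BJ)/def2-SVP the barrier, counted from the separated molecules, falls by 1.8 kcal/mol; both barriers are in electronic energy in the gas phase.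

And PBE0-D3(BJ)/def2-TZVP, which exchanges the basis set once again? The saddle point carries a barrier of 8.4 kcal/mol at PBE0-D3(BJ)/def2-TZVP//B3LYP-D3(BJ)/def2-SVP in the gas phase, in electronic energy, above the separated molecules. The step comes with a -28.5 kcal/mol reaction energy at PBE0-D3(BJ)/def2-TZVP//B3LYP-D3(BJ)/def2-SVP in the gas phase, in electronic energy, between the separate, relaxed molecules of the two sides. From B3LYP-D3(BJ)/def2-SVP to PBE0-D3(BJ)/def2-TZVP//B3LYP-D3(BJ)/def2-SVP the barrier, counted from the separated molecules, rises by 3.7 kcal/mol; both barriers are in electronic energy in the gas phase.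

There remains ωB97X-D/def2-SVP. The step meets a barrier of 6.5 kcal/mol at ωB97X-D/def2-SVP//B3LYP-D3(BJ)/def2-SVP in the gas phase, in electronic energy, above the separated molecules. It comes with a -33.9 kcal/mol reaction energy at ωB97X-D/def2-SVP//B3LYP-D3(BJ)/def2-SVP in the gas phase, in electronic energy, between the separate, relaxed molecules of the two sides. From B3LYP-D3(BJ)/def2-SVP to ωB97X-D/def2-SVP//B3LYP-D3(BJ)/def2-SVP the barrier, counted from the separated molecules, rises by 1.8 kcal/mol; both barriers are in electronic energy in the gas phase.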